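`C[C:8]1(C)[C:1](=O)[O:6][C@:2]1(C)O`

Which bonds are made and broken among C8, C1, O6 and C2 in `C[C:8]1(C)[C:1](=O)[O:6][C@:2]1(C)O>>C[C:8](C)=[C:2](C)O.O=[C:1]=[O:6]`? In this step, as in every member of its class, a carbon-carbon bond breaks, a carbon-oxygen bond breaks, a carbon-carbon single bond becomes a double bond and a carbon-oxygen single bond becomes a double bond; the members are steps that start from one molecule, all from two public data sets and recomputed here. The sorting looks at the changing bonds and at which of them share an atom, at nothing beyond in the molecule; the members hold up to 9 non-hydrogen atoms.

What is the reactant? It is a beta-lactone, a four-membered ring of C1, O6, C2 and C8, and its stereocentre is C2.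

What sits on the ring atoms? C1 is the carbonyl carbon, doubly bonded to an oxygen outside the ring and singly bonded to O6. C8 carries two methyl groups and no hydrogen. C2 carries a methyl group and a hydroxyl group.

Which bonds change? C8-C1 breaks and C2-O6 breaks; these two ring bonds stand opposite each other and share no atom. C2-C8 rises to a double bond, and C1-O6 rises to a double bond. Both of these atom pairs are already bonded in the reactant. At the saddle point the reacting atoms form a ring of four atoms.

What comes out? Two molecules: carbon dioxide, with C1 now doubly bonded to both its oxygens, and an enol, in which C2 bears the hydroxyl group on the new double bond to C8.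

Geometries from B3LYP-D3(BJ)/def2-SVP; on them electronic energies in the gas phase, barriers from the minimum at the reactant end of the path.

The barrier of this step: 30.6 kcal/mol at M06-2X/def2-TZVP; 30.4 kcal/mol at ωB97M-V/def2-TZVP; the move, -0.2 kcal/mol. That move has a median of -0.9 kcal/mol in its class (99 steps computed alike) and runs from -1.5 kcal/mol to +0.7 kcal/mol in eight of ten: this step lies inside that span. The class's median move, -0.9 kcal/mol, is smaller than the allowance, so it is the allowance that counts; what carries over to a next step computed alike is the barrier at M06-2X/def2-TZVP plus the class's median, with an allowance of 1.6 kcal/mol, as an estimate of the barrier at ωB97M-V/def2-TZVP: of the steps counted, eight of ten or more bear that out. If nothing is added, this step's barrier at M06-2X/def2-TZVP is 0.2 kcal/mol off the one at ωB97M-V/def2-TZVP; with the median added the sum reads 29.7 kcal/mol and misses by 0.7 kcal/mol: within the allowance; here the barrier at M06-2X/def2-TZVP taken as it is lies nearer than the sum. This step belongs to the 99 steps counted.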